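`CC[N+:7](=[CH2:8])[O-:9].CC(=O)[C:2]#[CH:3]`

Five atoms carry all the change here: C8, N7 and O9 from one molecule, C2 and C3 from the other, and at the saddle point they stand in a ring of five atoms. The first molecule is `CC[N+:7](=[CH2:8])[O-:9]`. Its nitrogen N7 bears an ethyl group and a formal positive charge, it is drawn with a double bond to the methylene carbon C8, and it holds the negatively charged oxygen O9. The second molecule is `CC(=O)[C:2]#[CH:3]`, an alkyne with an acetyl group on C2 and a lone hydrogen on C3. The product is `CC[N:7]1[CH2:8][C:2](C(C)=O)=[CH:3][O:9]1`, a five-membered ring with nitrogen and oxygen side by side.

Reading the drawings against each other gives the list of bonds. C8-C2 forms, which puts the methylene carbon on the alkyne carbon that bears the acetyl group. O9-C3 forms, which puts the oxygen on the unsubstituted alkyne carbon. C8-N7 drops to a single bond. The triple bond of the alkyne ends as the double bond of the ring, and the formal charges on nitrogen and oxygen are gone in the product.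

That leaves the questions a drawing cannot settle. How high is the climb? Where on the way does the top lie? How far apart are the atoms of the two new bonds at the start of the change, and what do these bonds look like at the end? Does the path run through in one go, or does it pause somewhere?

Two conventions come before any value. For the bookkeeping of the bonds, bond orders are Wiberg bond orders in the IAO basis and charges are IAO charges. For the heights, energies are given in electronic energy at B3LYP-D3(BJ)/def2-SVP in the gas phase, unless something else is named, and a barrier is counted from the complex of the two partners.

Start at the reactant end and look at the two gaps that have to close, carbon to carbon and oxygen to carbon. In the calculation, at 3% of the stretch of the path in which the bonds change the electronic energy at B3LYP-D3(BJ)/def2-SVP in the gas phase is 3.9 kcal/mol above the complex of the two partners, with C8-C2 at 2.76 Å (bond order 0.05), O9-C3 at 2.33 Å (0.11).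

The next thing to look for is the top of the hill. Along the computed path, the transition state comes at 34% of the stretch of the path in which the bonds change. As a verdict on its place, judged by how far the bond changes have come, the transition state is early. The height of the saddle point comes out as a barrier of 10.9 kcal/mol in electronic energy above the complex of the two partners at B3LYP-D3(BJ)/def2-SVP in the gas phase. A single-point energy on the same geometries yields a barrier of 13.5 kcal/mol in electronic energy above the complex of the two partners at ωB97M-V/def2-TZVP//B3LYP-D3(BJ)/def2-SVP in the gas phase.

What about the course of each new bond across the stretch? For the carbon-carbon bond, C8-C2 is half changed at 49% of the stretch of the path in which the bonds change. For the oxygen-carbon bond, O9-C3 is half changed at 44% of that stretch. As for any pause on the way, the path has a single stage.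

What remains is the product end, where the thing to check is the closed ring: the lengths of the two new bonds, their bond orders, and where the energy stands. The path shows that at 99% of the stretch of the path in which the bonds change the electronic energy at B3LYP-D3(BJ)/def2-SVP in the gas phase is 36.3 kcal/mol below the complex of the two partners, with C8-C2 at 1.52 Å (bond order 0.97), O9-C3 at 1.37 Å (1.06).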